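How high is the barrier of the step `C[Si](C)(C)C[CH2:6][C:2](=O)[N-:1][O:3][C:4](C)=O>>C[C:4](=O)[O-:3].C[Si](C)(C)C[CH2:6][N:1]=[C:2]=O`, and what does its transition state look like?

The forecaster could see the structures, the bonds that change, the level and the medium, and it could see no number of the calculation. As drawn, from left to right, this step is a Lossen rearrangement of an O-acyl hydroxamate anion to an isocyanate and a carboxylate ion.

The structures give the following starting point. In the anion `C[C:4](=O)[O:3][N-:1][C:2](=O)[CH2:6]C[Si](C)(C)C`, N1 carries the formal negative charge and stands between the carbonyl carbon C2 and the oxygen O3. O3 bears an acetyl group through C4. C2 also holds the methylene carbon C6, and the carbon next to C6 bears a trimethylsilyl group. As drawn, N1-O3 breaks, C6-C2 breaks, C6-N1 forms and C2-N1 rises to a double bond. C6 thus moves from C2 to N1. O3 leaves with its acetyl group as `CC(=O)[O-]`, and the rest of the anion becomes `C[Si](C)(C)CCN=C=O`.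

The forecaster reasoned that the cleavage of N1-O3 should not be costly because the departing negative charge would be spread over the two oxygens of acetate. The carbon-silicon bond beta to C6 was expected to donate into partial positive character at C6, which should lower the barrier a little. The forecaster assumed that the surrounding continuum would also stabilise the charge spread between acetate and nitrogen. The forecaster concluded that the barrier would stay below the high one of a poor leaving group. For the transition state, the forecaster pictured C6 roughly midway between C2 and N1. It expected C6-C2 to be clearly stretched and C6-N1 to be somewhat longer and still forming. The forecaster judged that breaking and forming would be balanced, and it concluded that the transition state would be central.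

Now the height of the step. Energies are given in electronic energy at ωB97M-V/def2-TZVP//B3LYP-D3(BJ)/ma-def2-SVP (with p functions on hydrogen) in a conductor-like polarizable continuum model of water, unless something else is named, and a barrier is counted from the minimum at the reactant end of the path; the geometries were optimised in that medium too. The calculation gives a barrier of 28.4 kcal/mol in electronic energy above the minimum at the reactant end of the path at ωB97M-V/def2-TZVP//B3LYP-D3(BJ)/ma-def2-SVP (with p functions on hydrogen) in a conductor-like polarizable continuum model of water. The blind forecast of 22.0 kcal/mol for the barrier in electronic energy above the minimum at the reactant end of the path at ωB97M-V/def2-TZVP//B3LYP-D3(BJ)/ma-def2-SVP (with p functions on hydrogen) in a conductor-like polarizable continuum model of water came out 6.4 kcal/mol too low. For the whole step it has a reaction energy of -30.2 kcal/mol in electronic energy between the minima at the two ends of the path at ωB97M-V/def2-TZVP//B3LYP-D3(BJ)/ma-def2-SVP (with p functions on hydrogen) in a conductor-like polarizable continuum model of water.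

What does the saddle point look like? The structure has a single imaginary frequency of 491i cm-1, and the path runs in one stage. The old bond of the migrating carbon comes with C6-C2 measuring 1.53 Å at the reactant end of the path and C6-C2 measuring 1.74 Å at the transition state. The forecast of 1.95 Å for C6-C2 came out 0.21 Å too long. For the new bond, the optimised structures have C6-N1 measuring 1.45 Å at the product end of the path and C6-N1 measuring 2.10 Å at the transition state. On the forming bond, the forecast of 2.10 Å for C6-N1 came out exactly right, which counts as a hit. The bond to the leaving group comes with N1-O3 measuring 1.46 Å at the reactant end of the path and N1-O3 measuring 2.18 Å at the transition state.

How far has each bond come at this point? By bond order is meant the Wiberg bond order in the IAO basis, by charge the IAO charge, at B3LYP-D3(BJ)/ma-def2-SVP (with p functions on hydrogen). The bond order of C6-C2 at the transition state, 0.57, is larger than that of N1-O3, 0.24. The new bond stands at a bond order of 0.27 for C6-N1 at the transition state. The two bonds beside the reacting centre show a bond order of 1.76 for C2-N1 and a bond order of 1.40 for C4-O3. Measured against the two ends of the path, N1-O3 has made 73% of its change in bond order, while C6-C2 has made 41% of its change in bond order, and C6-N1 has made 27% of its change in bond order. At the transition state, N1-O3 is further along than C6-C2, and at the transition state, C6-N1 is less advanced than N1-O3. Breaking thus runs ahead of forming, where the forecaster had expected the two to be balanced.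

The leaving oxygen carries a charge of -0.29 e on O3 at the reactant end of the path and a charge of -0.59 e on O3 at the transition state. The nitrogen carries a charge of -0.41 e on N1 at the reactant end of the path and a charge of -0.31 e on N1 at the transition state.

What moves in the mode that crosses the saddle point? N1-O3 makes up 50% of the stretching of the three forming and breaking bonds in the imaginary mode, while C6-C2 makes up 32% of the stretching of the three forming and breaking bonds in the imaginary mode, and C6-N1 makes up 19% of the stretching of the three forming and breaking bonds in the imaginary mode.

Last comes the position of the transition state along the path. On average the three forming and breaking bonds stand at 47% of their change in bond order at the transition state, and the step has a synchronicity of 0.72 at the transition state. The blind forecast that the transition state would be central holds: the transition state is central.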